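Student: How close can one come to the barrier and the transition-state geometry of this nitrogen shift from the drawings alone?

Let us begin with what the forecaster had. It saw the two structures, `C=C(/N=C\N)NO` and `C=C=N[C@@H](N)NO`, the list of bonds that change, and the method to be used. It saw no energy, no distance and no bond order. With labels the step is `C=[C:8](/[N:5]=[CH:9]\N)[NH:1]O>>C=[C:8]=[N:5][C@@H:9](N)[NH:1]O`.

Read the drawings yourself. N1 is the nitrogen that carries the hydroxyl group. In the reactant it is bonded to C8, and C8 is linked through N5 to C9, which bears the amino group. In the product N1 stands on C9. Two events are needed: N1-C9 forms and N1-C8 breaks. In the drawings C9-N5 drops to a single bond and C8-N5 rises to a double bond. The reacting atoms N1, C8, N5 and C9 make a ring of four atoms at the transition state.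

Now the reasoning from the structures. The forecaster reasoned that a migrating nitrogen would have to be shared between two carbons at once inside a small ring. It expected the lone pair on N1 to help somewhat, but it thought that this help would leave the process hard. The forecaster argued that the reactant would lose its conjugated chain in exchange for a cumulated unit and a saturated carbon. It therefore expected the product to lie above the reactant, and it concluded that the transition state should look like the product. From that the forecaster inferred that the new bond to C9 should already be fairly short, and it guessed that the old bond to C8 would be stretched further than the new one. The forecaster judged that the ring and the climb toward the cumulated product should both add to the barrier.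

Then the geometry from the calculation. The old bond starts with an N1-C8 distance of 1.43 Å at the reactant end of the path, and the new bond ends with an N1-C9 distance of 1.47 Å at the product end of the path. Between these two ends, the saddle point shows N1-C9 at 1.60 Å and N1-C8 at 1.79 Å at the transition state.

How far has each bond changed there? A word on the measures: charges are IAO charges and bond orders are Wiberg bond orders in the IAO basis, at B3LYP-D3(BJ)/def2-SVP. The calculation gives a bond order of 0.78 for N1-C9 at the transition state and a bond order of 0.53 for N1-C8. Expressed as progress, N1-C9 stands at 81% of its change in bond order, while N1-C8 stands at 49% of its change in bond order. The bonds to the bridging nitrogen take part as well: the calculation gives a bond order of 1.00 for C9-N5 and a bond order of 1.67 for C8-N5. As for the sequence, along the path N1-C8 lags behind N1-C9. On the form of the path, the path runs in two stages through a single transition state, with no minimum between them.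

The migrating nitrogen also changes in charge. The calculation gives a charge of -0.22 e on N1 at the reactant end of the path and a charge of -0.11 e on N1 at the transition state.

Now we need energies, and a convention for them: barriers are counted from the minimum at the reactant end of the path; unless something else is named they are given in electronic energy, in the gas phase, at M06-2X/def2-TZVP//B3LYP-D3(BJ)/def2-SVP. For the two ends, the calculation gives a reaction energy of 13.5 kcal/mol in electronic energy between the minima at the two ends of the path at M06-2X/def2-TZVP//B3LYP-D3(BJ)/def2-SVP in the gas phase. For the climb to the saddle point, it gives a barrier of 49.5 kcal/mol in electronic energy above the minimum at the reactant end of the path at M06-2X/def2-TZVP//B3LYP-D3(BJ)/def2-SVP in the gas phase.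

With that, each item can be checked in turn. On the place of the saddle point along the path: the blind forecast that the transition state would be late holds: the transition state is late. On the new bond: the blind forecast of 1.80 Å for N1-C9 at the transition state came out 0.20 Å too long. On the old bond: the forecast of 2.02 Å for N1-C8 came out 0.23 Å too long. On the energy: the blind forecast of 42.0 kcal/mol for the barrier in electronic energy above the minimum at the reactant end of the path at M06-2X/def2-TZVP//B3LYP-D3(BJ)/def2-SVP in the gas phase came out 7.5 kcal/mol too low.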